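For the step `C[C:5]1(C)[N:1]=[N:9][C:7](CC(F)F)(CC(F)F)[S:8]1>>C[C:5](C)=[S+:8][C-:7](CC(F)F)CC(F)F.[N:1]#[N:9]`, which bonds change, where along the path does the transition state lie, and how high is the barrier?

C5 carries two methyl groups and is bonded to N1 and S8. C7 carries two difluoroethyl groups and is bonded to N9 and S8. The reactant is a five-membered ring. S8 joins C5 to C7 on one side, and the double bond N1-N9 joins them on the other. The two bonds that break are C5-N1 and N9-C7. N1-N9 rises to a triple bond in the dinitrogen that leaves, and C5-S8 gains double-bond character in the ylide as drawn. In that ylide S8 carries the formal positive charge and C7 the formal negative charge. As drawn, from left to right, this step is a loss of dinitrogen from a 2,5-dihydro-1,3,4-thiadiazole to a reactive thiocarbonyl ylide, which goes on to a thiirane in the Barton-Kellogg olefination.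

The forecaster reasoned that C5 would be supported by S8 and its two methyl groups as C5-N1 stretched. It reasoned that the difluoroethyl groups at C7 would accommodate negative charge as N9 departed. C5-N1 should therefore run ahead of N9-C7, with the second bond yielding once the triple bond of dinitrogen began to form. The forecaster expected a single stage in which the ring would open in one motion. It reasoned that both bonds would have to be well stretched before the triple bond paid back, so the transition state should be central. The forecaster reasoned that moderate heating would suffice for rings of this kind, and that the substitution at C5 and C7 should lower the barrier slightly.

Now follow the path from the reactant end. Barriers are counted from the minimum at the reactant end of the path; unless something else is named they are given in electronic energy, in the gas phase, at B3LYP-D3(BJ)/def2-SVP. Charges are IAO charges and bond orders are Wiberg bond orders in the IAO basis.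

Where does the transition state lie? The transition state comes at 42% of the stretch of the path in which the bonds change. The bonds to look at there are C5-N1 and N9-C7: 42% into the stretch of the path in which the bonds change, the electronic energy at B3LYP-D3(BJ)/def2-SVP in the gas phase stands at 29.1 kcal/mol above the minimum at the reactant end of the path; C5-N1 is 2.01 Å long (bond order 0.44), N9-C7 is 2.09 Å long (0.42).

Do C5-N1 and N9-C7 change together or one after the other? N9-C7 and C5-N1 are about equally far along at the transition state. Taking each bond by itself, C5-N1 reaches half of its change at 38% of the stretch of the path in which the bonds change, and N9-C7 reaches half of its change at 36% of that stretch. The sequence: the blind forecast that C5-N1 would change before N9-C7 along the path stays open: the calculation does not settle it. The forecast that the path would run in one stage holds: the path runs in one stage. On the position of the saddle point, the blind forecast that the transition state would be central holds: the two breaking bonds have made 57% of their change in bond order at the transition state, on average: by that measure (under 40% early, over 60% late) it is central; where it lies on the way, in per cent of the stretch, is another measure.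

How high is the barrier? The climb comes out as a barrier of 33.7 kcal/mol in electronic energy above the minimum at the reactant end of the path at ωB97M-V/def2-TZVP//B3LYP-D3(BJ)/def2-SVP in the gas phase. Beside it stands the path's own figure, a barrier of 29.1 kcal/mol in electronic energy above the minimum at the reactant end of the path at B3LYP-D3(BJ)/def2-SVP in the gas phase. The blind forecast of 28.0 kcal/mol for the barrier in electronic energy above the minimum at the reactant end of the path at B3LYP-D3(BJ)/def2-SVP in the gas phase lies 1.1 kcal/mol under the calculated value and counts as a hit.

Look then at C5-N1 and N9-C7 once more: 98% into the stretch of the path in which the bonds change, the electronic energy at B3LYP-D3(BJ)/def2-SVP in the gas phase stands at 17.0 kcal/mol above the minimum at the reactant end of the path; C5-N1 is 2.67 Å long (bond order 0.06), N9-C7 is 2.70 Å long (0.06). The point at 98% of that stretch is not the path's end: its energy stands 5.0 kcal/mol above the minimum at the product end of the path. The calculation gives a reaction energy in electronic energy between the minima at the two ends of the path at B3LYP-D3(BJ)/def2-SVP in the gas phase that comes to 12.0 kcal/mol. With the geometries unchanged, a better level, ωB97M-V/def2-TZVP, gives this step a reaction energy of +9.3 kcal/mol.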